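Notes for later, on one step. What the forecaster could see: the structures, the bonds that change, the level, the medium and what was asked. What it could not see: any number from the calculation. Same starting point here, the drawing: `[CH:1]#[N+:4][NH-:7].c1cncc(C[C:9]#[CH:5])c1>>c1cncc(C[c:9]2[cH:1][n:4][nH:7][cH:5]2)c1`.

The step drawn here, read from left to right, is a 1,3-dipolar cycloaddition of a nitrile imine to an alkyne. Partner A is `[CH:1]#[N+:4][NH-:7]`, which bears C1, N4 and N7, and partner B is `[CH:5]#[C:9]Cc1cccnc1`, which bears C5 and C9.

Reading the drawing atom by atom: C1 carries one hydrogen and is triply bonded to N4, which bears a formal positive charge. N4 is bonded to N7, which bears a hydrogen and a formal negative charge. On the other molecule, C5 is the terminal alkyne carbon with its hydrogen, and C9 is the internal alkyne carbon, tied through a methylene group to the pyridine ring. Two bonds must form, C1-C9 and N7-C5. The product has a five-membered ring, linked through that methylene group to the pyridine ring.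

The forecaster reasoned that the dipole carbon C1 would be the more strongly bonding end. It expected C1-C9 to be the shorter of the two forming bonds and N7-C5 the longer. The forecaster argued that a reactive, high-energy dipole closing a stable ring should make the step strongly exothermic. It concluded that the transition state should sit early on the path, with both forming bonds still long. The forecaster thought the pairing of C1 with the substituted carbon C9 would be the less natural match for a terminal alkyne. It expected that to push the barrier somewhat above that of the parent dipole on an unsubstituted terminal carbon. It judged that the remote pyridine ring would change nothing in this picture. It also expected the cost of ordering the two fragments to add to the free-energy barrier.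

Now the calculation. The saddle point has a single imaginary frequency of 419i cm-1, and the path runs in one stage. The optimised structure has a C1-C9 distance of 2.32 Å at the transition state. The forecast of 2.25 Å for C1-C9 proved 0.07 Å too short, which counts as a hit. On the nitrogen side, the same structure has an N7-C5 distance of 2.40 Å. For that contact, the forecast of 2.45 Å for N7-C5 proved 0.05 Å too long, which counts as a hit. The finished ring has a C1-C9 distance of 1.42 Å at the product end of the path and an N7-C5 distance of 1.36 Å.

How far have the bonds come? Charges are IAO charges and bond orders are Wiberg bond orders in the IAO basis, at B3LYP-D3(BJ)/def2-SVP. The bond order of C1-C9 at the transition state, 0.24, and that of N7-C5, 0.22, are about the same. Inside the two partners, the saddle point has a bond order of 2.14 for C1-N4 at the transition state, a bond order of 2.63 for C9-C5 and a bond order of 1.49 for N4-N7. Bond by bond, C1-C9 stands at 18% of its change in bond order, and N7-C5 stands at 17% of its change in bond order. On average the two forming bonds stand at 17% of their change in bond order, with a synchronicity of 0.97 at the transition state. C1-C9 and N7-C5 are about equally far along at the transition state. The blind forecast that the transition state would be early holds: the transition state is early.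

Next, the motion across the saddle point: of the stretching of the two forming bonds in the imaginary mode, C1-C9 makes up 66%, and of the stretching of the two forming bonds in the imaginary mode, N7-C5 makes up 34%. Between the molecules, partner A has given up 0.04 e of charge at the transition state, and partner B has taken up 0.04 e of charge at the transition state. Atom by atom, partner A has C1 with a charge of -0.23 e at the reactant end of the path, then C1 with a charge of -0.14 e at the transition state. Partner B has C5 with a charge of -0.24 e at the reactant end of the path, then C5 with a charge of -0.22 e at the transition state.

Last, the energies. Energies are given in free energy (harmonic, 1 M) at ωB97M-V/def2-TZVP//B3LYP-D3(BJ)/def2-SVP in the gas phase and a barrier is counted from the complex of the two partners, unless something else is named. Over the whole step, the calculation gives a reaction energy that comes to -95.3 kcal/mol in free energy (harmonic, 1 M) between the minima at the two ends of the path at ωB97M-V/def2-TZVP//B3LYP-D3(BJ)/def2-SVP in the gas phase. A check on the medium: at B3LYP-D3(BJ)/def2-SVP, in electronic energy, the SMD (solvation model based on density) continuum model of acetonitrile in place of the gas phase raises the barrier, counted from the separated molecules, by 2.1 kcal/mol. The second check: at B3LYP-D3(BJ)/def2-SVP, in electronic energy, the SMD (solvation model based on density) continuum model of toluene in place of the gas phase moves the barrier, counted from the separated molecules, by 0.9 kcal/mol: the two values count as about the same. Now the barrier itself, across the functionals: with the saddle point and the minima on both sides kept as optimised at B3LYP-D3(BJ)/def2-SVP, the barrier in free energy (harmonic, 1 M) above the complex of the two partners in the gas phase comes to 16.7 kcal/mol at B3LYP-D3(BJ)/def2-SVP, 15.3 kcal/mol at PBE0-D3(BJ)/def2-SVP, 15.7 kcal/mol at PBE0-D3(BJ)/def2-TZVP, 19.5 kcal/mol at ωB97X-D/def2-TZVP and 17.4 kcal/mol at ωB97M-V/def2-TZVP. The blind forecast of 17.0 kcal/mol for the barrier in free energy (harmonic, 1 M) above the complex of the two partners at ωB97M-V/def2-TZVP//B3LYP-D3(BJ)/def2-SVP in the gas phase proved 0.4 kcal/mol too low, which counts as a hit.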